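`FC(F)(F)C(F)(F)[C:1](=[CH:9]/[CH:11]=[CH2:7])/[CH:10]=[CH:5]\[CH3:6]`

The pentafluoroethyl group sits on C1, the carbon where two unsaturated arms meet. One arm runs through C9 and C11 to the methylene carbon C7, and the other runs through C10 and C5 to the methyl carbon C6. As drawn, C1 is doubly bonded to C9, C11 to C7, and C10 to C5. The fluorinated group stands three bonds away from each of C6 and C7, the two carbons that exchange a hydrogen. The step is drawn as `FC(F)(F)C(F)(F)[C:1](=[CH:9]/[CH:11]=[CH2:7])/[CH:10]=[CH:5]\[CH3:6]>>FC(F)(F)C(F)(F)[C:1](/[CH:9]=[CH:11]\[CH3:7])=[CH:10]/[CH:5]=[CH2:6]`. Stripped of its labels, the product `C=C/C=C(\C=C/C)C(F)(F)C(F)(F)F` is drawn as the same structure as the reactant `C=C/C=C(\C=C/C)C(F)(F)C(F)(F)F`. H6 leaves C6 and arrives at C7: the H6-C7 bond forms and the H6-C6 bond breaks. In the drawing, C6-C5, C10-C1 and C9-C11 each rise to a double bond, and C5-C10, C1-C9 and C11-C7 each drop to a single bond. The step drawn here, read from left to right, is a [1,7]-sigmatropic hydrogen shift.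

How high is the barrier of this shift? How far does that figure move from one kind of energy to the next, from one level of theory to another, and from one medium to another? And where does the step end?

Unless something else is named, an energy here is an electronic energy at ωB97M-V/def2-TZVP on geometries from B3LYP-D3(BJ)/def2-SVP in the gas phase, and a barrier is counted from the reactant at its lowest located minimum. For the passage of H6 from C6 to C7, the calculation finds a barrier in electronic energy above the reactant at its lowest located minimum at ωB97M-V/def2-TZVP//B3LYP-D3(BJ)/def2-SVP in the gas phase that comes to 27.6 kcal/mol.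

Zero-point energy is the vibrational energy that a molecule retains even at absolute zero. With this term in the count, the same saddle point has a barrier in electronic energy with zero-point energy above the reactant at its lowest located minimum at ωB97M-V/def2-TZVP//B3LYP-D3(BJ)/def2-SVP in the gas phase that comes to 25.3 kcal/mol. Next in the sequence comes a barrier in enthalpy above the reactant at its lowest located minimum at ωB97M-V/def2-TZVP//B3LYP-D3(BJ)/def2-SVP in the gas phase that comes to 24.4 kcal/mol. The free energy follows, and there the calculation arrives at a barrier in free energy (harmonic, 1 atm) above the reactant at its lowest located minimum at ωB97M-V/def2-TZVP//B3LYP-D3(BJ)/def2-SVP in the gas phase that comes to 26.7 kcal/mol. Written for the other standard state, the quantity is a barrier in free energy (harmonic, 1 M) above the reactant at its lowest located minimum at ωB97M-V/def2-TZVP//B3LYP-D3(BJ)/def2-SVP in the gas phase that comes to 26.7 kcal/mol. A different treatment of the low modes yields a barrier in free energy (low modes after Grimme, 1 atm) above the reactant at its lowest located minimum at ωB97M-V/def2-TZVP//B3LYP-D3(BJ)/def2-SVP in the gas phase that comes to 26.5 kcal/mol. The change of standard state then yields a barrier in free energy (low modes after Grimme, 1 M) above the reactant at its lowest located minimum at ωB97M-V/def2-TZVP//B3LYP-D3(BJ)/def2-SVP in the gas phase that comes to 26.5 kcal/mol.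

Now the method changes while the structures stay. On the geometries optimised at B3LYP-D3(BJ)/def2-SVP, the saddle point's and those of the minima on both sides, the barrier in electronic energy above the reactant at its lowest located minimum in the gas phase comes to 20.1 kcal/mol at B3LYP-D3(BJ)/def2-SVP, 22.8 kcal/mol at B3LYP/6-31G(d), 18.4 kcal/mol at PBE0-D3(BJ)/def2-SVP, 25.0 kcal/mol at ωB97X-D/6-311+G(d,p) and 27.6 kcal/mol at ωB97M-V/def2-TZVP. Taking each alternative in turn, going from B3LYP-D3(BJ)/def2-SVP to B3LYP/6-31G(d)//B3LYP-D3(BJ)/def2-SVP, in electronic energy in the gas phase, raises the barrier, counted from the reactant at its lowest located minimum, by 2.7 kcal/mol. Next, going from B3LYP-D3(BJ)/def2-SVP to PBE0-D3(BJ)/def2-SVP//B3LYP-D3(BJ)/def2-SVP, in electronic energy in the gas phase, lowers the barrier, counted from the reactant at its lowest located minimum, by 1.7 kcal/mol. For the remaining comparison, going from B3LYP-D3(BJ)/def2-SVP to ωB97X-D/6-311+G(d,p)//B3LYP-D3(BJ)/def2-SVP, in electronic energy in the gas phase, raises the barrier, counted from the reactant at its lowest located minimum, by 4.9 kcal/mol.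

The medium comes last among these variations. For one solvent, going from the gas phase to a conductor-like polarizable continuum model of acetonitrile at B3LYP-D3(BJ)/def2-SVP, in electronic energy, moves the barrier, counted from the reactant at its lowest located minimum, by 0.1 kcal/mol, which counts as about the same, and going from the gas phase to the SMD (solvation model based on density) continuum model of acetonitrile at B3LYP-D3(BJ)/def2-SVP, in electronic energy, moves the barrier, counted from the reactant at its lowest located minimum, by 0.4 kcal/mol, which counts as about the same. For the other, going from the gas phase to a conductor-like polarizable continuum model of toluene at B3LYP-D3(BJ)/def2-SVP, in electronic energy, moves the barrier, counted from the reactant at its lowest located minimum, by 0.0 kcal/mol, which counts as about the same, and going from the gas phase to the SMD (solvation model based on density) continuum model of toluene at B3LYP-D3(BJ)/def2-SVP, in electronic energy, moves the barrier, counted from the reactant at its lowest located minimum, by 0.3 kcal/mol, which counts as about the same.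

Where does the step lead? The step has a reaction energy in electronic energy between the minima at the two ends of the path at B3LYP-D3(BJ)/def2-SVP in the gas phase that comes to 0.3 kcal/mol. The step shows a reaction energy in electronic energy between the minima at the two ends of the path at ωB97M-V/def2-TZVP//B3LYP-D3(BJ)/def2-SVP in the gas phase that comes to 0.6 kcal/mol.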